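How much of this step can one work out from the structures alone, and how high is its barrier: `[Cl:1][C:5][Cl:4].CC(C)(c1cccc(F)c1)[C:7]#[CH:3]>>CC(C)(c1cccc(F)c1)[C:7]1=[CH:3][C@@:5]1([Cl:1])[Cl:4]`?

The forecaster thought that the carbene carbon C5 should reach for the triple bond with its empty orbital. It pictured the filled lone pair on C5 tipping back only afterwards to complete the ring.

As drawn, from left to right, this step is an addition of a singlet carbene to an alkyne (a cyclopropene forms).

Partner A is `[Cl:1][C:5][Cl:4]`, which bears Cl1, Cl4 and C5, and partner B is `[CH:3]#[C:7]C(C)(C)c1cccc(F)c1`, which bears C3 and C7.

Let us read the drawing slowly, since everything that comes later rests on it. The triple bond of partner B joins C3 and C7. C3 is the terminal carbon and carries one hydrogen. C7 carries a quaternary carbon, and that carbon bears two methyl groups and a phenyl ring with fluorine in the meta position. Partner A has a single carbon, C5, which bears Cl1 and Cl4. On the right of the arrow, C5 is bonded to both C3 and C7, so two bonds form, C5-C3 and C5-C7. C3-C7 is drawn triple on the left and double on the right. The product holds a three-membered ring, and both chlorine atoms sit on the same ring corner.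

Now back to the reasoning from these structures. The forecaster reasoned that the substituents should decide which end is reached first. It argued that the quaternary carbon should get in the way at C7 and should release electrons to it. It expected the carbene to bond first to the terminal carbon C3. It reasoned that this approach should also leave C7 able to take on partial positive character. So C5-C3 should be the shorter distance at the transition state, and C5-C7 should be the longer one.

And how high should the climb be? The forecaster reasoned that a high-energy carbene should add readily and that the new sigma bonds should release much energy. It expected an alkyne to react somewhat more reluctantly than an alkene. The forecaster concluded that the barrier above the weak complex should be low yet clearly there. The forecaster inferred that the transition state should sit early because the step should release much energy and the forming bonds should still be long.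

Now we turn to the calculation and take one item at a time, starting with the path. The path runs in one stage, and its saddle point has a single imaginary frequency of 223i cm-1.

The optimised saddle point has C5-C3 measuring 2.61 Å at the transition state. The forecast of 2.25 Å for C5-C3 was 0.36 Å too short.

For the other forming bond, the same structure has C5-C7 measuring 2.17 Å. The forecast of 2.65 Å for C5-C7 was 0.48 Å too long.

At the end of the path the ring is closed, with C5-C3 measuring 1.46 Å at the product end of the path and C5-C7 measuring 1.46 Å.

Now to the motion across the saddle point. C5-C3 makes up 24% of the stretching of the two forming bonds in the imaginary mode, and C5-C7 makes up 76% of the stretching of the two forming bonds in the imaginary mode.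

The next question needs a yardstick. Bond orders are Wiberg bond orders in the IAO basis and charges are IAO charges, at B3LYP-D3(BJ)/def2-SVP.

On that yardstick the saddle point has C5-C3 with a bond order of 0.25 at the transition state and C5-C7 with a bond order of 0.27. The bonds already present in the partners stand there with C3-C7 with a bond order of 2.59, Cl1-C5 with a bond order of 1.19 and C5-Cl4 with a bond order of 1.20. Expressed as progress, C5-C3 stands at 24% of its change in bond order, and C5-C7 stands at 26% of its change in bond order. The two forming bonds have made 25% of their change in bond order on average, with a synchronicity of 0.95 at the transition state. The blind forecast that the transition state would be early holds: the transition state is early.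

Energies come in from here on, so we fix the convention. Energies are given in electronic energy at ωB97M-V/def2-TZVP//B3LYP-D3(BJ)/def2-SVP in the gas phase, unless something else is named, and a barrier is counted from the complex of the two partners.

Take the orbitals of the two partners in pairs. Partner B offers the HOMO of partner B at -6.7 eV at B3LYP-D3(BJ)/def2-SVP, and partner A offers the LUMO of partner A at -3.4 eV at B3LYP-D3(BJ)/def2-SVP. For the other pairing, partner A has the HOMO of partner A at -7.1 eV at B3LYP-D3(BJ)/def2-SVP and partner B has the LUMO of partner B at -0.6 eV at B3LYP-D3(BJ)/def2-SVP. The gap from the HOMO of partner B to the LUMO of partner A at B3LYP-D3(BJ)/def2-SVP, 3.3 eV, is smaller than the gap from the HOMO of partner A to the LUMO of partner B at B3LYP-D3(BJ)/def2-SVP, 6.5 eV.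

Now the charge on each partner. Partner B has given up 0.14 e of charge at the transition state, and partner A has taken up 0.14 e of charge at the transition state.

Reaching the shape of the saddle point costs each partner energy, and the electronic distortion energy of partner B at B3LYP-D3(BJ)/def2-SVP in the gas phase, 2.8 kcal/mol, is larger than that of partner A, 0.4 kcal/mol. Against that cost stands an electronic interaction energy of -6.6 kcal/mol between the two distorted partners at the transition state at B3LYP-D3(BJ)/def2-SVP in the gas phase.

The step as a whole has a -63.2 kcal/mol reaction energy in electronic energy between the minima at the two ends of the path at ωB97M-V/def2-TZVP//B3LYP-D3(BJ)/def2-SVP in the gas phase.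

What remains is the climb itself, and the barrier in electronic energy above the complex of the two partners in the gas phase, always with the saddle point and the minima on both sides as optimised at B3LYP-D3(BJ)/def2-SVP, comes to 3.5 kcal/mol at B3LYP-D3(BJ)/def2-SVP, 1.2 kcal/mol at B3LYP-D3(BJ)/6-31G(d), 5.2 kcal/mol at M06-2X/6-311+G(d,p), 3.4 kcal/mol at M06-2X/6-31G(d) and 7.0 kcal/mol at ωB97M-V/def2-TZVP. The blind forecast of 8.5 kcal/mol for the barrier in electronic energy above the complex of the two partners at ωB97M-V/def2-TZVP//B3LYP-D3(BJ)/def2-SVP in the gas phase was 1.5 kcal/mol too high, which counts as a hit.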